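Notes to self on this step, starting from the drawing: `Fc1ccccc1[C:4]#[N+:3][S-:9].NC(=O)[CH:8]=[CH2:1]>>NC(=O)[C@@H:8]1[S:9][N:3]=[C:4](c2ccccc2F)[CH2:1]1`. In the first partner C4 carries an ortho-fluorophenyl ring, N3 sits between C4 and S9 with a formal plus charge, and S9 ends the chain with a formal minus charge. C4-N3 is drawn as a triple bond. In the second partner C8 bears one hydrogen and a primary amide group, attached through the carbonyl carbon, while C1 is the plain methylene end of the double bond C1-C8. The fluorine stands on the ring carbon next to the one joined to C4. Neither the fluorophenyl ring nor the amide group has a bond change anywhere in the drawing.

Now what has to happen. Each partner offers two ends: C4 and S9 on one side, C1 and C8 on the other. Joining end to end closes a ring, and the drawing pairs them this way: C1 bonds to C4, and C8 bonds to S9. So two bonds form, C4-C1 and S9-C8, in the same step. C1-C8 drops to a single bond. C4-N3 is drawn as a double bond on the product side. The sulfur-nitrogen bond stays in place, drawn single on both sides, and nothing is drawn as broken outright. Walking round the product from C8 gives S9, N3, C4, C1 and back to C8: a five-membered ring. The formal charges on N3 and S9 are gone, so the product is drawn neutral. The amide group ends up on the ring carbon bonded to sulfur, and the fluorophenyl ring on the carbon of the ring's carbon-nitrogen double bond. C8 is now a stereocentre, and C1 is a ring methylene between C4 and C8. The open question is how high the barrier of this step is.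

Each number in a solvent rests on single points at the gas-phase geometries, in electronic energy at B3LYP-D3(BJ)/def2-SVP, and is set against the gas phase; the barrier is counted from the complex of the two partners; up to 0.5 kcal/mol counts as about the same. The calculation gives this step a barrier of 15.7 kcal/mol in the gas phase. Acetonitrile lowers the barrier by 3.0 kcal/mol in the conductor-like model and lowers it by 3.3 kcal/mol in SMD. Toluene lowers the barrier by 1.6 kcal/mol in the conductor-like model and lowers it by 1.3 kcal/mol in SMD. Of the two solvents in the conductor-like model, acetonitrile gives the lower barrier, by 1.4 kcal/mol. By charge is meant the IAO charge. The labelled atoms are, as drawn, C4, N3 and S9 of the first partner and C1 and C8 of the second; at them C4-C1 and S9-C8 form, C1-C8 drops to a single bond, and C4-N3 is drawn triple on the left and double on the right. At the transition state the labelled atoms bear about as much charge, signs aside, as at the reactant end of the path. Take 100 steps computed alike whose labelled atoms bear about as much charge, signs aside, at the transition state: acetonitrile in the conductor-like model lowers the barrier in 51 of them, leaves it about the same in 33 and raises it in 16; this step is among the 51 with the lower barrier; in SMD acetonitrile lowers this step's barrier.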